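In `FC(F)(F)/[CH:1]=[CH:7]/[CH:6]=[CH2:8].N#CCOC(=O)[CH:4]=[CH2:9]>>N#CCOC(=O)[C@H:4]1[CH2:8][CH:6]=[CH:7][C@H:1](C(F)(F)F)[CH2:9]1` the new bond C8-C4 joins the methylene end of a diene to the ester-bearing carbon of an alkene, and the new bond C1-C9 joins the diene's other end, which bears the trifluoromethyl group, to the alkene's methylene end. No bond breaks outright: C1-C7, C6-C8 and C4-C9 each drop to a single bond, and C6-C7 rises to a double bond. The diene is an open chain of four carbons, running C1, C7, C6, C8. C7 and C6 carry hydrogen alone, and the trifluoromethyl group on C1 is drawn trans to C6 across the double bond. The alkene is cyanomethyl acrylate, an ester whose single-bonded oxygen carries a methylene group bearing a cyano group. Its carbonyl carbon stands directly on C4, next to the reacting double bond. The product contains a new ring of six carbon atoms. Within that ring, C4 now bears the ester group and one hydrogen, C1 bears the trifluoromethyl group and one hydrogen, and the methylene C9 stands between them. The transition state treated here is exo and s-cis: the carbonyl group on C4 has its oxygen on the same side of its bond to C4 as the double bond C4-C9.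

This reaction's class has a card (the numbers of one class's reactions, counted together), which rests on 50 reactions of our own computing; each is, as drawn, a Diels-Alder reaction; these reactions all pair itaconic anhydride or a monosubstituted alkene with a 1-substituted or 2-substituted open-chain diene, or a 1,1-disubstituted alkene with a 2-substituted one; where a reaction has more than one path, the card counts the one that puts the dienophile's carbonyl group on its double bond exo (away from the diene's inner carbons) and places the carbon that bears it 1,3 to the diene's substituted carbon on the new ring. All energies here are electronic, at ωB97M-V/def2-TZVP//B3LYP-D3(BJ)/def2-SVP in the gas phase, and a barrier is measured from the separated molecules. Eight of ten barriers of the card lie between 15.3 kcal/mol and 22.0 kcal/mol; the median is 16.7 kcal/mol. Estimating each member by the median of all the others gives a mean absolute error of 2.0 kcal/mol, and 72% of the members come out within two kcal/mol. Without this reaction in the count the card's median, its estimate, is 16.7 kcal/mol. This reaction's own calculation finds a barrier of 16.0 kcal/mol. Held against the range that eight in ten of the card's barriers fill, this barrier lies inside it. By 0.7 kcal/mol the estimate is too high: a miss smaller than the card's mean error, 2.0 kcal/mol. Of the two forming bonds the card counts, in each reaction, the shorter and the longer; at the saddle point, the shorter forming bond (C1-C9 here): between 2.05 Å and 2.13 Å in eight of ten of the card's reactions, 2.10 Å by the card's estimate, 2.12 Å in the calculation; the longer forming bond (C8-C4 here): between 2.39 Å and 2.50 Å in eight of ten of the card's reactions, 2.46 Å by the card's estimate, 2.44 Å in the calculation.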